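`Cl[c:1]1o[cH:7][cH:4][cH:9]1.CO/[CH:6]=[CH:3]/C#N`

Chlorine sits on C1 of the five-membered ring, next to the ring oxygen, while C7 on the far side of that oxygen carries hydrogen. In the alkene a methoxy group stands on C6 and a cyano group on C3. The step as drawn is `Cl[c:1]1o[cH:7][cH:4][cH:9]1.CO/[CH:6]=[CH:3]/C#N>>CO[C@H:6]1[C@:1]2(Cl)O[C@@H:7]([CH:4]=[CH:9]2)[C@@H:3]1C#N`. The step drawn here, read from left to right, is a Diels-Alder reaction. C1-C6 and C7-C3 form, and the ring oxygen becomes a bridge between C1 and C7. C9-C4 rises to a double bond, while C1-C9, C4-C7 and C6-C3 each drop to a single bond. The transition state treated here is the exo one, judged by the cyano group, and its reacting atoms form a ring of six.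

The forecaster reasoned that the oxygen ring should give up some ring stabilisation, and that this loss should raise the barrier. The forecaster judged that the methoxy group would blunt the pull of the cyano group, and that the chlorine would damp the donor ability of the ring. It expected a barrier somewhat above that of the bare oxygen heterocycle with a simple acceptor alkene. The forecaster reasoned that the two new sigma bonds should release energy, but that the lost ring stabilisation and the oxygen bridge should keep the release moderate.

Here the level is ωB97M-V/def2-TZVP//B3LYP-D3(BJ)/def2-SVP in the gas phase, energies are told in electronic energy and a barrier is measured from the separated molecules, save where something else is named. The climb to the saddle point comes out as a barrier of 24.7 kcal/mol above the separated molecules, in electronic energy at ωB97M-V/def2-TZVP//B3LYP-D3(BJ)/def2-SVP in the gas phase. The blind forecast of 25.0 kcal/mol for the barrier in electronic energy above the separated molecules at ωB97M-V/def2-TZVP//B3LYP-D3(BJ)/def2-SVP in the gas phase lies 0.3 kcal/mol over the calculated value and counts as a hit.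

The same saddle point can be quoted in other kinds of energy. Next in the sequence comes a barrier of 25.3 kcal/mol above the separated molecules, in electronic energy with zero-point energy at ωB97M-V/def2-TZVP//B3LYP-D3(BJ)/def2-SVP in the gas phase. Then comes a barrier of 24.7 kcal/mol above the separated molecules, in enthalpy at ωB97M-V/def2-TZVP//B3LYP-D3(BJ)/def2-SVP in the gas phase. The step to free energy brings a barrier of 38.6 kcal/mol above the separated molecules, in free energy (harmonic, 1 atm) at ωB97M-V/def2-TZVP//B3LYP-D3(BJ)/def2-SVP in the gas phase. The treatment of the low modes enters with a barrier of 39.0 kcal/mol above the separated molecules, in free energy (low modes after Grimme, 1 atm) at ωB97M-V/def2-TZVP//B3LYP-D3(BJ)/def2-SVP in the gas phase.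

The standard state is the reference pressure or concentration at which each species is taken when a free energy is quoted. With that reference changed, the calculation has a barrier of 36.7 kcal/mol above the separated molecules, in free energy (harmonic, 1 M) at ωB97M-V/def2-TZVP//B3LYP-D3(BJ)/def2-SVP in the gas phase. The low modes enter here with a barrier of 37.1 kcal/mol above the separated molecules, in free energy (low modes after Grimme, 1 M) at ωB97M-V/def2-TZVP//B3LYP-D3(BJ)/def2-SVP in the gas phase.

The count can also start elsewhere: at the complex that the two partners form, the minimum at the reactant end of the path. That zero yields a barrier of 28.4 kcal/mol above the complex of the two partners, in electronic energy at ωB97M-V/def2-TZVP//B3LYP-D3(BJ)/def2-SVP in the gas phase. The same zero also carries a barrier of 32.3 kcal/mol above the complex of the two partners, in free energy (harmonic, 1 atm) at ωB97M-V/def2-TZVP//B3LYP-D3(BJ)/def2-SVP in the gas phase. Counted from the complex of the two partners the barrier in electronic energy at B3LYP-D3(BJ)/def2-SVP in the gas phase is 5.8 kcal/mol higher than counted from the separated molecules. One caution: in a basis of this size each partner borrows the other's basis functions once the two are close, which lowers the complex and the transition state by a few kcal/mol against the separated molecules (basis-set superposition).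

The last question is where the step leads. The full reaction has a reaction energy of -9.9 kcal/mol between the separate, relaxed molecules of the two sides, in electronic energy at ωB97M-V/def2-TZVP//B3LYP-D3(BJ)/def2-SVP in the gas phase. The blind forecast of -13.0 kcal/mol for the reaction energy in electronic energy between the separate, relaxed molecules of the two sides at ωB97M-V/def2-TZVP//B3LYP-D3(BJ)/def2-SVP in the gas phase lies 3.1 kcal/mol under the calculated value. The path has a reaction energy of -6.2 kcal/mol between the minima at the two ends of the path, in electronic energy at ωB97M-V/def2-TZVP//B3LYP-D3(BJ)/def2-SVP in the gas phase. The same path also has a reaction energy of 1.7 kcal/mol between the minima at the two ends of the path, in electronic energy at B3LYP-D3(BJ)/def2-SVP in the gas phase.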